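In `C[CH:2]1[NH:5][C:9](=O)[C:3]1(C)N>>C/[CH:2]=[C:3](\C)N.O=[C:9]=[NH:5]`, C3-C9 breaks, C2-N5 breaks, C3-C2 rises to a double bond and N5-C9 rises to a double bond. Steps of two public data sets, computed anew, with the same pattern of forming, breaking and order-changing bonds between the same elements make up its class.

The starting material, `C[CH:2]1[NH:5][C:9](=O)[C:3]1(C)N`, is a four-membered lactam, and its ring runs through C2, N5, C9 and C3. C9 is the carbonyl carbon: its oxygen lies outside the ring, and it is bonded to N5 and C3. N5 is the amide nitrogen of the ring and carries one hydrogen. C2 carries a methyl group and one hydrogen. C3 carries a methyl group and an amino group, and it has no hydrogen. The lactam has no other ring, and all four atoms named in the bond changes are ring atoms.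

The two ring bonds that break share no atom: one joins the carbons C3 and C9, the other joins C2 to N5. One molecule therefore gives two, each made from one side of the ring. C2 and C3 now share a double bond in the enamine `C/[CH:2]=[C:3](\C)N`, with a methyl group on each carbon and the amino group on C3. N5 and C9 now share a double bond in isocyanic acid, `[NH:5]=[C:9]=O`, where N5 keeps its hydrogen and C9 keeps its oxygen. As drawn, no hydrogen changes its atom, and neither side carries a formal charge. At the saddle point, the reacting atoms C2, C3, C9 and N5 form a ring of four atoms.

Gas phase, electronic energies, barriers from the minimum at the reactant end of the path; the geometries come from B3LYP-D3(BJ)/def2-SVP. This step's barrier is 52.7 kcal/mol at M06-2X/def2-TZVP and 52.6 kcal/mol at ωB97M-V/def2-TZVP: it moves by -0.1 kcal/mol. Over 85 steps of the class, computed alike, that change has a median of +0.6 kcal/mol; its middle eight tenths run from -0.3 kcal/mol to +1.7 kcal/mol: this step lies inside that span. Add the class's median to a barrier at M06-2X/def2-TZVP: in eight of ten or more of these steps the sum lay within 1.1 kcal/mol of the barrier at ωB97M-V/def2-TZVP; on a next step of the class allow for as much. For this step too the sum came within the allowance: 53.3 kcal/mol, 0.7 kcal/mol from its barrier at ωB97M-V/def2-TZVP; with nothing added the two barriers lie 0.1 kcal/mol apart; this step is itself among the 85 steps counted.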